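Question: how closely can the barrier for the opening of `CCC12NC1(N)C2C` to `[H]/N=C(CC)/C(N)=C\C` be estimated from its class of reactions, and where does the calculation then place it?

What can be said about this barrier before anything is computed for this molecule? The answer starts with the drawings. With labels on the reacting atoms the reaction is `CC[C:8]12[NH:9][C:7]1(N)[CH:5]2C>>[H]/[N:9]=[C:8](CC)/[C:7](N)=[CH:5]\C`. In the reactant, C8 and C7 are bonded to one another, and two atoms bridge that bond: N9 on one side, C5 on the other. This gives two fused three-membered rings, one made of C8, N9 and C7, the other of C8, C7 and C5. C8 carries an ethyl group, C7 an amino group and C5 a methyl group. The product is an open chain in which C8 and C7 are still joined. Two bonds break: C8-C5 breaks, and C7-N9 breaks. As drawn, C7-C5 rises to a double bond and C8-N9 rises to a double bond. The four reacting atoms, C5, C8, N9 and C7, form a ring of four atoms at the saddle point.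

Which other reactions can serve as a yardstick? The members of the class share this much: C8-C5 and C7-N9 break, and C7-C5 and C8-N9 change their bond order, from one reactant molecule, in the RGD1 data set, computed anew at B3LYP-D3(BJ)/def2-SVP. Nothing else is shared by rule. The numbers of the class are counted over the 40 reactions of this class from the RGD1 data set that we have computed anew, each with a path of our own that joins its two ends.

An energy is now needed, and the convention is this: barriers are counted from the minimum at the reactant end of the path; unless something else is named they are given in electronic energy, in the gas phase, at ωB97M-V/def2-TZVP//B3LYP-D3(BJ)/def2-SVP. The anchor of the estimate is a median barrier of the class of 51.0 kcal/mol in electronic energy above the minimum at the reactant end of the path. How wide is the spread around it? One percentile of the spread is a 10th-percentile barrier of the class of 37.8 kcal/mol. The other percentile is a 90th-percentile barrier of the class of 75.7 kcal/mol.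

What does the card say for this molecule? Here, the class card's estimate of 51.8 kcal/mol for the barrier in electronic energy above the minimum at the reactant end of the path at ωB97M-V/def2-TZVP//B3LYP-D3(BJ)/def2-SVP in the gas phase, made without this reaction, came out 14.0 kcal/mol too high. How reliable is such an estimate across the class? The test by leaving out yields a mean absolute error of 11.5 kcal/mol for the card's own estimate of the barrier in electronic energy (the median of the other members), each member left out in turn. In the same test, for 5% of the members the left-out estimate lies within two kcal/mol of the calculated barrier.

Now the reaction's own energies. For the opening of the bicycle the calculation finds a barrier of 37.8 kcal/mol in electronic energy above the minimum at the reactant end of the path at ωB97M-V/def2-TZVP//B3LYP-D3(BJ)/def2-SVP in the gas phase. Across the whole path it has a reaction energy of -35.4 kcal/mol in electronic energy between the minima at the two ends of the path at ωB97M-V/def2-TZVP//B3LYP-D3(BJ)/def2-SVP in the gas phase. As for the place of the saddle point on the path, this is a central transition state.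

How long are the two breaking bonds at the saddle point? The class offers a median C8-C5 length of 1.87 Å at the transition states of the class, beside a 10th-percentile C8-C5 length of 1.69 Å. For the carbon-carbon bond of this molecule, the class card's estimate of 1.85 Å for C8-C5 at the transition state, made without this reaction, came out 0.04 Å too short. For the carbon-nitrogen bond, the class card's estimate of 2.26 Å for C7-N9 at the transition state, made without this reaction, came out 0.24 Å too long. The optimised saddle point itself has lengths of 1.89 Å for C8-C5 and 2.02 Å for C7-N9 at the transition state.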